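`C[C:2](=[O:1])[SiH2:7]c1ccc([N+](=O)[O-])cc1`

In the reactant, the carbonyl carbon C2 carries a methyl group, the oxygen O1 and the silicon atom Si7. Besides C2, Si7 carries two hydrogens and a para-nitrophenyl ring. The step as drawn is `C[C:2](=[O:1])[SiH2:7]c1ccc([N+](=O)[O-])cc1>>C[C:2][O:1][SiH2:7]c1ccc([N+](=O)[O-])cc1`. The step drawn here, read from left to right, is a 1,2-shift of silicon from carbon to oxygen in an acylsilane.

Each side of the drawing holds one molecule, and the two molecules are isomers, built from the same atoms. The reactant is a ketone-like molecule in which O1 is a terminal atom, bonded to C2 alone. The product is a carbene in which O1 is the link between C2 and Si7. The new bond on the product side is Si7-O1, and the bond that is gone is Si7-C2. C2-O1, drawn double in the reactant, drops to a single bond in the product. The product's C2 is drawn with two single bonds, with no hydrogen and no formal charge. Si7 has two carbon neighbours in the reactant, C2 and a ring carbon; in the product, O1 stands in the place of C2. The formal charges of the drawing stand on the nitro group alone, on its nitrogen and on one of its oxygens, and none of C2, O1 and Si7 carries one on either side.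

The geometries, the harmonic frequencies and the energies all come from one level, B3LYP-D3(BJ)/def2-SVP in the gas phase; the class is one in which one molecule becomes another; each reaction energy is the difference between the reactant and the product, each at its lowest located minimum: what the product side has, less what the reactant side has. A correction of -0.7 kcal/mol leads from this step's reaction energy of 33.1 kcal/mol in electronic energy to 32.4 kcal/mol with zero-point energy. Every vibration keeps some energy even at absolute zero, its zero-point energy; as many molecules leave as entered, and what changes is how stiff the vibrations are. Whatever the class, over 14,077 computed steps in which one molecule becomes another, the largest with 26 non-hydrogen atoms, the correction has a median of 0.0 kcal/mol, and four in five lie between -0.9 kcal/mol and +1.8 kcal/mol; for any such step of a class not counted here the electronic reaction energy stands as the estimate; margin 1.8 kcal/mol. Set apart as this class, 105 counted steps show a median correction of -0.7 kcal/mol, with -0.9 kcal/mol to -0.3 kcal/mol for four in five; this step's own correction lies inside that range. For a further step of the class: take 0.7 kcal/mol off its electronic reaction energy to obtain the one with zero-point energy; margin 0.4 kcal/mol (how far that range reaches from its median); neither margin says how accurate a reaction energy is at this level: each measures the spread of the correction. Here the rule by the count of molecules leaves 33.1 kcal/mol as it stands, and the calculation gives 32.4 kcal/mol: a gap of 0.7 kcal/mol, inside that rule's margin of 1.8 kcal/mol. The class's rule on this step: 33.1 kcal/mol less 0.7 kcal/mol gives 32.4 kcal/mol, which is the computed value to the tenth; of the two the class's rule lands nearer.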